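`COCc1cccc([C:9]#[N+:6][S-:8])c1.Br[C:2]#[CH:1]`

Two bonds have to be made here and none has to be broken: C9-C1 forms between the aryl-bearing carbon of one molecule and the hydrogen-bearing carbon of the other, and S8-C2 forms between the sulfur end of the first chain and the bromine-bearing carbon. Written with its labels, the reaction is `COCc1cccc([C:9]#[N+:6][S-:8])c1.Br[C:2]#[CH:1]>>COCc1cccc(-[c:9]2[n:6][s:8][c:2](Br)[cH:1]2)c1`.

One molecule is `COCc1cccc([C:9]#[N+:6][S-:8])c1`. Its reacting unit is a chain of three atoms. C9 carries a benzene ring and is drawn with a triple bond to N6, N6 carries a formal positive charge, and S8, at the other end of the chain, carries a formal negative charge and has no further substituent. The benzene ring bears a methoxymethyl group in the meta position to the ring carbon that holds C9. No atom of that group is bonded to C9, N6 or S8.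

The other molecule is bromoacetylene, `Br[C:2]#[CH:1]`. Its two carbons are drawn with a triple bond between them: C2 carries the bromine atom and C1 carries the hydrogen atom. These are the substituents on its reacting atoms.

The product is `COCc1cccc(-[c:9]2[cH:1][c:2](Br)[s:8][n:6]2)c1`. It contains a five-membered ring of three carbons, one nitrogen and one sulfur. Going round this ring, the atoms run C9, N6, S8, C2, C1 and back to C9. In the labelled product, `COCc1cccc(-[c:9]2[n:6][s:8][c:2](Br)[cH:1]2)c1`, C9-N6 and C1-C2, each drawn as a triple bond in the reactants, are ring bonds. The benzene ring stays on C9, the bromine stays on C2, now next to S8, and the hydrogen stays on C1, now next to C9. N6 lies between C9 and S8 and carries no substituent, and the drawn product has no formal charges on N6 and S8. The methoxymethyl group is drawn the same on both sides, still meta to the ring carbon that holds C9.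

This reaction's class has a card, which rests on 41 reactions of our own computing; each is, as drawn, a 1,3-dipolar cycloaddition of a nitrile sulfide to an alkyne, and has a path that joins its two ends; all of them are computed here along the path that bonds the substituted carbon of the alkyne to the sulfur end of the dipole, and pair a nitrile sulfide with a terminal alkyne; the card was counted without this reaction, of which the same holds. A barrier counts from the separated molecules; all energies are electronic, at ωB97M-V/def2-TZVP//B3LYP-D3(BJ)/def2-SVP in the gas phase. Eight of ten barriers of the card lie between 5.6 kcal/mol and 11.5 kcal/mol; the median, 8.4 kcal/mol, is the estimate for this reaction. With each member left out in turn, the median of the others misses its barrier by 1.9 kcal/mol on the mean and comes within two kcal/mol for 44% of them. This reaction's calculated barrier is 11.9 kcal/mol. That lies over the upper end of the span of the card's middle eight tenths. The estimate is 3.5 kcal/mol too low; this miss is larger than the card's mean error, 1.9 kcal/mol. At the saddle point, for C9-C1 eight of ten of the card's reactions have 2.16 Å to 2.36 Å; their median, the estimate, is 2.24 Å, and the calculation gives 2.33 Å, 0.09 Å from it; for S8-C2 eight of ten of the card's reactions have 2.71 Å to 3.32 Å; their median, the estimate, is 2.85 Å, and the calculation gives 2.76 Å, 0.09 Å from it. Of the two forming bonds, estimate and calculation have the same one as the longer: S8-C2. The saddle point is early, judged by how far the bond changes have come.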